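`C[N:1]1[CH2:5][C@H:8]1[C:6]#[N:4]`

Let me list the bonds. C5-N4 forms. C5-C8 breaks. That is the whole of what the drawing demands in made and broken bonds.

I start from `C[N:1]1[CH2:5][C@H:8]1[C:6]#[N:4]`. It holds a ring of three atoms: N1, C5 and C8. N1 carries a methyl group. C8 carries the cyano group, which is C6 with N4 at its end. C5 is the methylene corner of the small ring.

The product is `C[N:1]1[CH2:5][N:4]=[C:6]=[CH:8]1`. Now I count its ring. N1, C5, N4, C6, C8, and back to N1. Five atoms. So the cyano group has been taken into the ring, and the methylene carbon has moved from the carbon that carried that group to the group's nitrogen end. C5 lets go of C8 and takes hold of N4. N1 keeps both of its ring neighbours throughout.

What else does the drawing show? C6-N4 drops to a double bond from the triple bond of the cyano group. The link between C6 and C8, drawn single in the reactant, is drawn double in the product. C6 then sits between two double bonds inside a ring of five.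

Which atoms are involved at the saddle point? C5, C8, C6 and N4. They form a ring of four atoms there. C5 travels across it.

My questions are these. Where along the path does the transition state lie? How long are the two changing bonds there? Do the break and the new bond go together or one after the other? How high is the barrier?

Two conventions come in here, and I fix them now. For the bonds, by bond order is meant the Wiberg bond order in the IAO basis, by charge the IAO charge. For the energies, what follows is electronic energy at B3LYP-D3(BJ)/def2-SVP in the gas phase wherever nothing else is named, with each barrier counted from the minimum at the reactant end of the path.

Where does the transition state lie? The calculation finds that the transition state comes at 51% of the stretch of the path in which the bonds change.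

I go there and look at C5. It stands between the carbon it leaves and the nitrogen it seeks. The calculation finds that 51% into the stretch of the path in which the bonds change, the electronic energy at B3LYP-D3(BJ)/def2-SVP in the gas phase stands at 99.9 kcal/mol above the minimum at the reactant end of the path; C5-N4 is 1.91 Å long (bond order 0.48), C5-C8 is 1.96 Å long (0.29).

Now the sequence of the two events. On this the calculation finds that along the path C5-N4 lags behind C5-C8.

Next I walk on to the product end of the stretch. What is there to look at? The new link from C5 to N4, and the gap where the old ring bond was. The calculation shows that 99% into the stretch of the path in which the bonds change, the electronic energy at B3LYP-D3(BJ)/def2-SVP in the gas phase stands at 74.4 kcal/mol above the minimum at the reactant end of the path; C5-N4 is 1.53 Å long (bond order 0.98), C5-C8 is 2.13 Å long (0.02).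

Is there any stop on the way, any intermediate with C5 held by neither partner? According to the calculation, the path runs in one stage.

The height remains. From the path itself the calculation gives a barrier of 99.9 kcal/mol in electronic energy above the minimum at the reactant end of the path at B3LYP-D3(BJ)/def2-SVP in the gas phase. On the same geometries, a second treatment of the energy gives a barrier of 99.7 kcal/mol in electronic energy above the minimum at the reactant end of the path at ωB97M-V/def2-TZVP//B3LYP-D3(BJ)/def2-SVP in the gas phase.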